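`C[C-:2]([CH:7]=[CH2:4])[N+:8]#[C:6]c1ccco1`

C2 carries the formal negative charge. Three groups sit on it: a methyl group, a vinyl group made of C7 and C4, and N8, which carries the formal positive charge. N8 is joined to C6 by a triple bond, and C6 bears a furan ring through the ring carbon next to its oxygen. So the atoms C4, C7, C2, N8 and C6 make an open chain, with the methylene end C4 at one terminus and the furan-bearing C6 at the other. The methyl group and the furan ring stand outside this chain and reappear unchanged on the right-hand side of the drawing. The reaction as drawn is `C[C-:2]([CH:7]=[CH2:4])[N+:8]#[C:6]c1ccco1>>C[C:2]1=[CH:7][CH2:4][C:6](c2ccco2)=[N:8]1`.

The step drawn here, read from left to right, is a 1,5-electrocyclisation of a C-vinyl nitrile ylide.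

The right-hand side holds a five-membered ring with one nitrogen in it, and the drawn product carries no formal charge. C6-C4 is the new bond that closes this ring. C2-C7 rises to a double bond, C7-C4 drops to a single bond, and C6-N8 drops from a triple to a double bond. C4 ends as a methylene group between C7 and C6.

The two atoms to watch along the path are C6 and C4. Unless something else is named, an energy here is an electronic energy at B3LYP-D3(BJ)/def2-SVP in the gas phase and a barrier is counted from the minimum at the reactant end of the path. By bond order is meant the Wiberg bond order in the IAO basis. Take the gap between C6 and C4: the point at 25% of the stretch of the path in which the bonds change has an electronic energy at B3LYP-D3(BJ)/def2-SVP in the gas phase of 10.0 kcal/mol above the minimum at the reactant end of the path, with 2.56 Å for C6-C4 (bond order 0.21).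

Where does the transition state lie? 38% of the stretch of the path in which the bonds change lies before the transition state.

How high is the barrier at that transition state? The calculation gives a barrier that comes to 10.9 kcal/mol above the minimum at the reactant end of the path, in electronic energy at B3LYP-D3(BJ)/def2-SVP in the gas phase. Beside it stands a barrier that comes to 8.6 kcal/mol above the minimum at the reactant end of the path, in electronic energy at ωB97M-V/def2-TZVP//B3LYP-D3(BJ)/def2-SVP in the gas phase.

How far has the forming bond come at the transition state? Early or late is judged here by the bond order: the forming bond has come 26% of its way at the transition state (early under 40%, late over 60%), which makes it early; the place on the way, in per cent of the stretch, is a second measure.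

Where along the stretch does C6-C4 reach the midpoint of its change? C6-C4 is half changed at 55% of the stretch of the path in which the bonds change.

The pair C6 and C4 comes up once more: the point at 95% of the stretch of the path in which the bonds change has an electronic energy at B3LYP-D3(BJ)/def2-SVP in the gas phase of 22.7 kcal/mol below the minimum at the reactant end of the path, with 1.69 Å for C6-C4 (bond order 0.93). At 95% of that stretch the path is not yet at its end: the energy there lies 18.8 kcal/mol above the minimum at the product end of the path. The step has a reaction energy of -41.5 kcal/mol between the minima at the two ends of the path, in electronic energy at B3LYP-D3(BJ)/def2-SVP in the gas phase. This step's reaction energy is better taken from ωB97M-V/def2-TZVP, which on the same geometries gives -49.7 kcal/mol.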